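As drawn, `C1CC1[C:5]([O:6][CH2:8][CH:3]=[CH2:1])=[S:4]>>C1CC1[C:5](=[O:6])[S:4][CH2:1][CH:3]=[CH2:8]`, a three-membered carbon ring sits on C5, and C5 also carries S4 by a double bond and O6 by a single bond. O6 carries the allyl chain: the methylene C8, then C3 with one hydrogen, then the methylene end C1, with a double bond between C3 and C1. Nothing but hydrogen sits on C8, C3 or C1. The reactant is the allyl ester of a thio acid, with sulfur as the doubly bonded atom on C5 and oxygen as the link to the chain. S4 reaches over to the far end of that chain: S4-C1 forms and O6-C8 breaks in the same step. The atoms S4, C5, O6, C8, C3 and C1 make up the ring of six in which this happens. C5-O6 rises to a double bond and S4-C5 drops to a single bond. C8-C3 rises to a double bond and C3-C1 drops to a single bond. In the product, a thioester, S4 links C5 to C1, O6 is a carbonyl oxygen, and C8 is a methylene end.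

A card (the numbers of one class's reactions, counted together) of this reaction's class rests on 40 reactions that we have computed ourselves; each is, as drawn, a [3,3] rearrangement of an O-allylic thiono compound to the S-allylic thiolo compound, drawn as one step; they all start from an O-allylic S-methyl xanthate, N,N-dimethylthionocarbamate, O-methyl thionocarbonate or thionoester, and bear on the allyl part no group, one group on the middle carbon, or two methyl groups on the carbon that bears oxygen or the far end carbon; where a reaction has more than one path, the card counts the one that passes through a boat-shaped saddle point. Electronic energies throughout, at ωB97M-V/def2-TZVP//B3LYP-D3(BJ)/def2-SVP in the gas phase; barriers are measured from the minimum at the reactant end of the path. The card's barriers have a median of 31.5 kcal/mol; eight of ten lie between 26.7 kcal/mol and 34.3 kcal/mol. Tried on its own members, each left out in turn, the median of the others misses the calculated barrier by 2.1 kcal/mol on the mean; 65% of these estimates lie within two kcal/mol. The estimate for this reaction is 31.5 kcal/mol: the median of the members beside it. Calculated, this reaction's barrier is 33.3 kcal/mol. Against the card's middle eight tenths this barrier lies inside the span. The estimate missed by 1.8 kcal/mol, too low; that is about as large as the card's mean error of 2.1 kcal/mol. At the saddle point, in eight of ten of the card's reactions S4-C1 measures between 2.43 Å and 2.67 Å; the card's estimate is 2.58 Å, the calculated length 2.54 Å; in eight of ten of the card's reactions O6-C8 measures between 1.83 Å and 1.94 Å; the card's estimate is 1.90 Å, the calculated length 1.90 Å.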